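One bond has to be made and one broken in `N[CH2:5][N:7]=[C:9]=O>>N/[CH:5]=[N:7]/[CH:9]=O`: C9-H5 forms and C5-H5 breaks. What is called its class here: steps of two public data sets, computed anew, whose bonds form, break and change in order between the same elements and in the same pattern as this one's.

What is the starting molecule? It is an open chain with an amino group at one end and an isocyanate group at the other. Between them stands a methylene carbon, C5, joined to the amino nitrogen and to N7. In the isocyanate group N7 is double-bonded to C9, and C9 is double-bonded to oxygen. The drawing has no ring and no formal charge.

What stands at the reacting atoms? C5 carries the amino group, H5, a further hydrogen and N7, all through single bonds. N7 carries C5 and C9 and has no hydrogen. C9 carries N7 and the oxygen, and it also has no hydrogen. H5 starts on C5 and ends on C9, and N7 stands between these two carbons.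

What happens between the heavy atoms? C5-N7 rises to a double bond. N7-C9 drops to a single bond. The carbon-oxygen double bond is drawn on both sides of the arrow, and the amino group stays on C5.

What do the reacting atoms form at the saddle point? They form a ring of four atoms: C5, N7, C9 and H5.

What is new in the product? C9 now bears the former H5 and is the carbon of a formyl group on N7. C5 now bears one hydrogen, and with its amino group and its double bond to N7 it is an amidine carbon.

Geometries from B3LYP-D3(BJ)/def2-SVP; on them electronic energies in the gas phase, barriers from the minimum at the reactant end of the path. This step's barrier reads 56.5 kcal/mol at B3LYP/def2-SVP and 56.3 kcal/mol at B3LYP-D3(BJ)/def2-SVP, a move by -0.2 kcal/mol. The 44 steps of its class computed alike show -0.2 kcal/mol in the median for that change, eight of ten between -0.9 kcal/mol and 0.0 kcal/mol: this step lies inside that span. The class's median move, -0.2 kcal/mol, is small: what counts on a next step of this class computed alike is the allowance: the barrier at B3LYP/def2-SVP with the median added came within 0.7 kcal/mol of the barrier at B3LYP-D3(BJ)/def2-SVP in eight of ten or more of these steps. For this step too the sum came within the allowance: 56.3 kcal/mol, 0.0 kcal/mol from its barrier at B3LYP-D3(BJ)/def2-SVP; with nothing added the two barriers lie 0.2 kcal/mol apart; this step is one of the 44 steps counted.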